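`CC(C)[C:7](C)(C)[C:1]([N-:4][O:6][C:3](C)=O)=[O:9]`

Three bonds are at stake here: C7-N4 has to form, while C7-C1 and N4-O6 have to break. You can read all three off the reaction as drawn: `CC(C)[C:7](C)(C)[C:1]([N-:4][O:6][C:3](C)=O)=[O:9]>>C[C:3](=O)[O-:6].CC(C)[C:7](C)(C)[N:4]=[C:1]=[O:9]`. As drawn, from left to right, this step is a Lossen rearrangement of an O-acyl hydroxamate anion to an isocyanate and a carboxylate ion.

Now look at what sits around these bonds. C7 carries two methyl groups and an isopropyl group, and it is joined to the carbonyl carbon C1. N4 stands between C1 and O6 and bears the formal negative charge. O6 is joined to the acetyl carbon C3. On the right of the arrow, C1-N4 rises to a double bond, and O6 has left with the acetyl group as the carboxylate ion. So C7 has to change partners, from C1 to N4.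

What do you need to ask next? Does C7 shift while O6 departs, or does the path stop at an intermediate? The path runs in one stage.

How long are these bonds at the saddle point? The optimised structure has C7-N4 at 2.21 Å and C7-C1 at 1.82 Å and N4-O6 at 2.12 Å at the transition state. For comparison, the calculation has C7-C1 at 1.55 Å at the reactant end of the path and N4-O6 at 1.46 Å, and C7-N4 at 1.46 Å at the product end of the path.

How far has each bond come? The bond orders are of Wiberg's kind, in the IAO basis and the charges are IAO charges, at B3LYP-D3(BJ)/ma-def2-SVP (with p functions on hydrogen). C7-N4 has made 24% of its change in bond order at the transition state, C7-C1 has made 45% of its change in bond order, and N4-O6 has made 70% of its change in bond order. The three forming and breaking bonds have made 46% of their change in bond order on average, and this is a central transition state. As for the sequence, along the path C7-N4 lags behind N4-O6, and along the path C7-N4 lags behind C7-C1.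

Which atom takes up the charge as N4-O6 breaks? Look at O6, with a charge of -0.28 e on O6 at the reactant end of the path and a charge of -0.57 e on O6 at the transition state. Its neighbour N4 shows a charge of -0.40 e on N4 at the reactant end of the path and a charge of -0.31 e on N4 at the transition state.

What motion carries the system across the saddle? The optimised structure has a single imaginary frequency of 475i cm-1, and N4-O6 makes up 50% of the stretching of the three forming and breaking bonds in the imaginary mode. Beside that, C7-C1 makes up 36% of the stretching of the three forming and breaking bonds in the imaginary mode.

Now for the energy of the step. Here the level is ωB97M-V/def2-TZVP//B3LYP-D3(BJ)/ma-def2-SVP (with p functions on hydrogen) in a conductor-like polarizable continuum model of water, energies are told in electronic energy and a barrier is measured from the minimum at the reactant end of the path, save where something else is named; the geometries were optimised in that medium too. How high is the climb? The calculation gives a barrier of 29.4 kcal/mol above the minimum at the reactant end of the path, in electronic energy at ωB97M-V/def2-TZVP//B3LYP-D3(BJ)/ma-def2-SVP (with p functions on hydrogen) in a conductor-like polarizable continuum model of water. And where does the step end? The isocyanate and the carboxylate ion stand at a reaction energy that comes to -33.9 kcal/mol between the minima at the two ends of the path, in electronic energy at ωB97M-V/def2-TZVP//B3LYP-D3(BJ)/ma-def2-SVP (with p functions on hydrogen) in a conductor-like polarizable continuum model of water.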